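For `C[C@@H](NC(=O)c1cc(C(=O)c2ccc(F)cc2F)c[nH]1)C(C)(C)[OH:6].CN(C)c1cc[n+:5]([C:7](C)=O)cc1.CC(C)[C:9](=O)[O-:2]>>C[C@@H](NC(=O)c1cc(C(=O)c2ccc(F)cc2F)c[nH]1)C(C)(C)[O:6][C:7](C)=O.CC(C)[C:9](=O)[OH:2].CN(C)c1cc[n:5]cc1`, the forecaster pictured a tight ion pair in the gas phase. As drawn, the step is an acyl transfer from an acyl pyridinium ion to an alcohol, with a carboxylate taking the proton. The forecaster was shown the drawings, the bonds that change, the method and what was asked, and no number. In the acetyl dimethylaminopyridinium, the acetyl carbon C7 is bonded to the ring nitrogen N5, which carries the formal positive charge. In the substrate, the hydroxyl oxygen O6 carries H6 and stands on a carbon with two methyl groups. In the isobutyrate, O2 carries the formal negative charge. Between reactants and products, O6-C7 and H6-O2 form, while C7-N5 and O6-H6 break.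

The forecaster reasoned that C7 should be strongly activated because the pyridinium would be an excellent leaving group. The forecaster thought the dimethylamino group would temper this a little. Against this, the forecaster argued that the tertiary O6 and its two geminal methyl groups would hinder the approach to C7. The forecaster expected part of the ion pair's stabilisation to be lost in the reorganisation of the isobutyrate that pulls the proton. The forecaster concluded that the barrier should be higher than for a primary alcohol. A free alkoxide would be much more basic than a carboxylate, so the forecaster reasoned that the proton could not be handed over entirely until O6-C7 had developed. The forecaster argued that attack by a neutral hydroxyl on C7 should need substantial deprotonation. The forecaster therefore pictured H6 in flight at the transition state and closer to O2 than to O6. The forecaster expected O6-H6 to be stretched beyond a normal hydroxyl length and expected H6-O2 to stay near the length of a normal acid hydroxyl bond.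

The source of both energies and geometries is OrbMol v2, which is a neural network potential. The potential was fitted to ωB97M-V/def2-TZVPD. A small network taught on like steps at the potential's target DFT level adjusted the electronic energies and left the geometries unchanged. Gas-phase electronic energy is meant, measured from the path's first minimum; at the start of the path the molecules form a single complex. The computation finds a barrier of 15.7 kcal/mol. The blind guess of 15.0 kcal/mol for the barrier lies 0.7 kcal/mol under the calculated value. The step has a reaction energy of -7.0 kcal/mol between the path's two minima, with the products still together as one complex. The barrier counts from a single conformer and arrangement of the partners, and a lower one may exist.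

On the acetyl carbon, the optimised structures have a C7-N5 length of 1.48 Å in the path's first minimum and C7-N5 at 1.57 Å at the saddle. The new ester bond stands with O6-C7 of length 1.81 Å at the saddle point and O6-C7 at 1.36 Å at the product end. Bond orders are Wiberg's, by GFN2-xTB. The two bonds at C7 carry an O6-C7 bond order of 0.46 in the transition state and a C7-N5 bond order of 0.76. The two bonds at H6 carry an O6-H6 bond order of 0.27 and an H6-O2 bond order of 0.55. The carboxylate group shows a C9-O2 bond order of 1.30.

The hydroxyl bond has O6-H6 at 0.99 Å at the path's start and O6-H6 at 1.33 Å at the saddle point. The guess of 1.30 Å for O6-H6 is 0.03 Å shorter than the calculated value. The acid among the products has H6-O2 of length 0.98 Å in the path's last minimum. The new bond to the proton stands with H6-O2 at 1.11 Å at the saddle point; the forecast of 1.13 Å for H6-O2 is 0.02 Å longer than the calculated value. Zero-point energy is not part of the electronic energies, while a hydrogen moves in this step. The drawing leaves out a hydrogen bond from a hydrogen on nitrogen that stays on its atom to an oxygen (one bond from C9), present at all three points. The drawing leaves out a hydrogen bond from another hydrogen on nitrogen that stays on its atom to an oxygen (one bond from C9), present at the start and at the end. The path ends with the pyridine off the carbon, and a shallow adduct in between cannot be ruled out at the reference level.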